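Start with the drawing: `C[Si](C)(C)[c:9]1[cH:7][cH:6]o[cH:1]1.FC[CH:8]=[O:3]>>C[Si](C)(C)[C:9]1=[CH:7][C@H:6]2O[C@@H:1]1[C@H:8](CF)[O:3]2`. The five-membered ring carries a trimethylsilyl group on C9. C1 is the ring carbon right next to that silyl-bearing carbon, while C6 lies on the far side of C7. C1 and C6 are both attached to the ring oxygen. On the other partner, C8 is the aldehyde carbon, O3 is its oxygen, and C8 carries a hydrogen and a fluoromethyl group.

The drawing fixes which end goes where: C8 bonds to C1, next to the silyl group, and O3 bonds to C6, away from it. Two bonds form, C1-C8 and C6-O3. C8-O3 drops to a single bond, C1-C9 and C7-C6 drop to single bonds, and C9-C7 rises to a double bond. The silyl group stays on C9, and the old ring oxygen now bridges C1 and C6.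

The step drawn here, read from left to right, is a hetero-Diels-Alder reaction of a diene with a heterodienophile.

How high is the climb to the saddle point? And when a chemist quotes that height, counted from where, and with which method?

To fix terms, the setting, unless another is named: electronic energy, ωB97M-V/def2-TZVP//B3LYP-D3(BJ)/def2-SVP, the gas phase, with a barrier measured from the separated molecules. The climb to the saddle point comes out as a barrier of 20.2 kcal/mol at ωB97M-V/def2-TZVP//B3LYP-D3(BJ)/def2-SVP in the gas phase, in electronic energy, above the separated molecules.

Two separate molecules are one place to start the count. The complex that the two partners form is another. Counted that way, the same saddle point carries a barrier of 25.2 kcal/mol at ωB97M-V/def2-TZVP//B3LYP-D3(BJ)/def2-SVP in the gas phase, in electronic energy, above the complex of the two partners. How far apart do the two starting points lie with the method that produced the geometries? Counted from the complex of the two partners the barrier in electronic energy at B3LYP-D3(BJ)/def2-SVP in the gas phase is 8.4 kcal/mol higher than counted from the separated molecules. Keep basis-set superposition in mind: with a double-zeta basis, partners that sit close use each other's basis functions, so the complex and the saddle point both come out a few kcal/mol too low relative to the separated molecules.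

Now keep every structure fixed and change only the method used for the energy. With the saddle point and the minima on both sides kept as optimised at B3LYP-D3(BJ)/def2-SVP, the barrier in electronic energy above the separated molecules in the gas phase comes to 17.2 kcal/mol at B3LYP-D3(BJ)/def2-SVP, 15.9 kcal/mol at B3LYP-D3(BJ)/6-31G(d), 19.0 kcal/mol at ωB97X-D/def2-SVP and 20.2 kcal/mol at ωB97M-V/def2-TZVP. Two of these values can be set against the geometry's own method. On the one side, going from B3LYP-D3(BJ)/def2-SVP to B3LYP-D3(BJ)/6-31G(d)//B3LYP-D3(BJ)/def2-SVP, in electronic energy in the gas phase, lowers the barrier, counted from the separated molecules, by 1.3 kcal/mol. On the other, going from B3LYP-D3(BJ)/def2-SVP to ωB97X-D/def2-SVP//B3LYP-D3(BJ)/def2-SVP, in electronic energy in the gas phase, raises the barrier, counted from the separated molecules, by 1.8 kcal/mol.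

Does putting a solvent around the molecules move the barrier? The calculation tries two solvents, each with two continuum models. With the first solvent, going from the gas phase to a conductor-like polarizable continuum model of acetonitrile at B3LYP-D3(BJ)/def2-SVP, in electronic energy, moves the barrier, counted from the separated molecules, by 0.4 kcal/mol: the two values count as about the same. With its other model, going from the gas phase to the SMD (solvation model based on density) continuum model of acetonitrile at B3LYP-D3(BJ)/def2-SVP, in electronic energy, moves the barrier, counted from the separated molecules, by 0.3 kcal/mol: the two values count as about the same. Turning to the second solvent, going from the gas phase to a conductor-like polarizable continuum model of toluene at B3LYP-D3(BJ)/def2-SVP, in electronic energy, moves the barrier, counted from the separated molecules, by 0.2 kcal/mol: the two values count as about the same. With its other model, going from the gas phase to the SMD (solvation model based on density) continuum model of toluene at B3LYP-D3(BJ)/def2-SVP, in electronic energy, moves the barrier, counted from the separated molecules, by 0.2 kcal/mol: the two values count as about the same.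

Where does the step lead? The step has a reaction energy of 2.2 kcal/mol at ωB97M-V/def2-TZVP//B3LYP-D3(BJ)/def2-SVP in the gas phase, in electronic energy, between the minima at the two ends of the path. The same step has a reaction energy of 8.7 kcal/mol at B3LYP-D3(BJ)/def2-SVP in the gas phase, in electronic energy, between the minima at the two ends of the path.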